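How close can a forecast made from the drawing alone come to this reaction? Let us go through it slowly.

The forecaster could see the structures, the bonds that change, the level and the medium, and it saw no number of the calculation. The step as drawn is `COC(=O)[C:6]1=[C:1](OC(C)=O)[CH2:8][O:9][C:2](=O)[CH2:5]1>>COC(=O)[C:6]([C:1](OC(C)=O)=[CH2:8])=[CH2:5].O=[C:2]=[O:9]`. As drawn, from left to right, this step is a retro-hetero-Diels-Alder loss of carbon dioxide from a 3,6-dihydro-2-pyranone to a diene.

Take the drawing atom by atom. The left side is a six-membered ring of C6, C1, C8, O9, C2 and C5, with a double bond between C6 and C1. C1 carries the acetoxy group, C6 carries the methyl ester, and C2 bears a carbonyl oxygen. Two bonds break, C5-C2 and C8-O9. C5-C6 rises to a double bond, C1-C8 rises to a double bond, and C6-C1 drops to a single bond. O9-C2 gains double-bond character, and C2 leaves with its two oxygens as carbon dioxide. The four carbons C5, C6, C1 and C8 stay behind as the diene.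

Now follow the forecaster's thinking. The forecaster pictured both ring bonds breaking in one movement. The forecaster argued that the carbon-oxygen bond is the weaker of the two. It reasoned that O9 could carry partial negative charge into the nascent carbon dioxide. The forecaster reasoned that the acetoxy group on C1 would ease the loss of O9 from C8. It expected the methyl ester on C6 to help at the C5 end. On this reasoning C8-O9 should be stretched well beyond its normal length, and C5-C2 should be stretched too. Neither bond should be completely broken at the saddle point. The forecaster pictured a structure roughly midway along the path, so the transition state would be central. The forecaster reasoned that the barrier would be set by the cost of breaking two sigma bonds before the new pi system had formed. The forecaster concluded with a guessed figure for the barrier and one guessed distance for each bond.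

Now to the calculation, beginning with the carbon-oxygen bond. The path starts with a C8-O9 distance of 1.42 Å at the reactant end of the path and reaches a C8-O9 distance of 2.16 Å at the transition state. The forecast of 2.10 Å for C8-O9 was 0.06 Å too short, which counts as a hit.

The other breaking bond runs from a C5-C2 distance of 1.52 Å at the reactant end of the path to a C5-C2 distance of 1.77 Å at the transition state. The forecast of 2.25 Å for C5-C2 was 0.48 Å too long.

How far have the bonds come at that point? The bond orders are of Wiberg's kind, in the IAO basis and the charges are IAO charges. The optimised structure has C5-C2 with a bond order of 0.60 at the transition state and C8-O9 with a bond order of 0.30. Around the ring it shows C5-C6 with a bond order of 1.28, C1-C8 with a bond order of 1.45 and C6-C1 with a bond order of 1.33. The departing unit has O9-C2 with a bond order of 1.51. C5-C2 stands at 38% of its change in bond order, and C8-O9 stands at 68% of its change in bond order. The two breaking bonds have made 53% of their change in bond order on average. The blind forecast that the transition state would be central holds: this is a central transition state.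

That leaves the energy. What follows is free energy (low modes after Grimme, 1 M) at B3LYP-D3(BJ)/def2-SVP in the gas phase wherever nothing else is named, with each barrier counted from the reactant at its lowest located minimum. The overall step has a -7.0 kcal/mol reaction energy in free energy (low modes after Grimme, 1 M) between the separate, relaxed molecules of the two sides at B3LYP-D3(BJ)/def2-SVP in the gas phase. Three other levels come in for the climb. One gives a barrier of 52.3 kcal/mol in free energy (low modes after Grimme, 1 M) above the reactant at its lowest located minimum at M06-2X/6-31G(d)//B3LYP-D3(BJ)/def2-SVP in the gas phase. A second gives a barrier of 49.7 kcal/mol in free energy (low modes after Grimme, 1 M) above the reactant at its lowest located minimum at M06-2X/6-311+G(d,p)//B3LYP-D3(BJ)/def2-SVP in the gas phase. A third gives a barrier of 40.1 kcal/mol in free energy (low modes after Grimme, 1 M) above the reactant at its lowest located minimum at B3LYP-D3(BJ)/def2-TZVP//B3LYP-D3(BJ)/def2-SVP in the gas phase. Last comes a barrier of 43.2 kcal/mol in free energy (low modes after Grimme, 1 M) above the reactant at its lowest located minimum at B3LYP-D3(BJ)/def2-SVP in the gas phase. The blind forecast of 35.0 kcal/mol for the barrier in free energy (low modes after Grimme, 1 M) above the reactant at its lowest located minimum at B3LYP-D3(BJ)/def2-SVP in the gas phase was 8.2 kcal/mol too low.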